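`O=c1o[cH:4][cH:5][cH:9][c:8]1F.c1ccc([C:2]#[CH:3])nc1`

Fluorine sits on C8 of `O=c1o[cH:4][cH:5][cH:9][c:8]1F`, next to the carbonyl carbon of the ring, and C4 of the same ring carries a hydrogen and the ring oxygen. In `c1ccc([C:2]#[CH:3])nc1` the alkyne end C3 carries a hydrogen, and C2 carries a pyridine ring, joined through the ring carbon beside the ring nitrogen. The product side is `O=C1O[C@H:4]2[CH:5]=[CH:9][C@:8]1(F)[CH:3]=[C:2]2c1ccccn1`. As drawn, from left to right, this step is a Diels-Alder reaction of a 2-pyrone with an alkyne.

What is each molecule? The pyrone is a six-membered ring that holds one oxygen and a carbonyl group. Its partner is a pyridine with an ethynyl group as substituent. The product is a bridged bicyclic lactone: two bridgehead carbons are linked by three bridges of two atoms each. One bridge holds the ring oxygen and the carbonyl carbon, and each of the other two is a carbon-carbon double bond.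

Which bonds are new, and which are gone? C8-C3 and C4-C2 form, and no bond breaks in the drawing. C3-C2 drops from a triple to a double bond. C8-C9 and C5-C4 each drop to a single bond, and C9-C5 rises to a double bond.

Which atoms pair up? The fluorine-bearing C8 joins the hydrogen-bearing alkyne end C3, and C4 joins C2, the alkyne carbon with the pyridine ring. C4 and C8 are the bridgeheads, and the product is drawn with a defined configuration at both.

The energies are electronic, in the gas phase; the geometries come from B3LYP-D3(BJ)/def2-SVP and stay the same at both levels; reaction energies are differences between the separate, relaxed molecules of the two sides. This step's reaction energy is -42.6 kcal/mol at B3LYP-D3(BJ)/def2-SVP and -35.4 kcal/mol at B3LYP-D3(BJ)/def2-TZVP; the shift is +7.2 kcal/mol. Over 389 counted steps of this class, shifts run from +6.3 kcal/mol to +8.0 kcal/mol in eight cases of ten, with a median of +7.0 kcal/mol; among those counted, this step lies inside that span. On a further step of the class, its reaction energy at B3LYP-D3(BJ)/def2-SVP plus 7.0 kcal/mol stands for the one at B3LYP-D3(BJ)/def2-TZVP, allowing 1.0 kcal/mol, as far as that span reaches from the median; that margin is on the change of level alone. For this step the rule yields -42.6 kcal/mol plus 7.0 kcal/mol, that is -35.6 kcal/mol; the value computed at B3LYP-D3(BJ)/def2-TZVP is -35.4 kcal/mol; the difference, 0.2 kcal/mol, is inside the margin. On the same geometries the more reliable ωB97M-V/def2-TZVP gives this step a reaction energy of -44.4 kcal/mol.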